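Which bonds change when these two molecules join, and how high is the barrier?

Begin with the groups on the reacting atoms in `C[c:2]1[n:5][n:4][cH:8][n:6][n:11]1.c1csc([C:1]#[CH:9])c1>>C[C@:2]12[N:5]=[N:4][C@H:8]([N:6]=[N:11]1)[C:1](c1cccs1)=[CH:9]2`. The left-hand molecule is a six-membered ring of two carbons and four nitrogens, running C2, N5, N4, C8, N6, N11; C2 carries a methyl group and C8 a hydrogen. The right-hand molecule has a triple bond between C1 and C9: C1 carries a thiophene ring, joined through the ring carbon next to sulfur, and C9 carries a hydrogen.

As drawn, from left to right, this step is a Diels-Alder reaction of an azine with an alkyne.

C2 and C8 stand opposite each other in the ring, with two nitrogens on either side. Two bonds form: C2-C9 joins the methyl-bearing carbon to the hydrogen-bearing alkyne carbon, and C8-C1 joins the other ring carbon to the thiophene-bearing alkyne carbon. C9-C1 drops from a triple to a double bond. C2-N5 drops to a single bond, and so do C2-N11, N4-C8 and N6-C8. N5-N4 rises to a double bond, and so does N11-N6. What is new in the product is a bicyclic skeleton: C2 and C8 are bridgeheads joined by three two-atom bridges, C2 now bears its methyl group, N5, N11 and C9, and C8 bears its hydrogen, N4, N6 and C1.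

Harmonic frequencies, geometries and energies all come from B3LYP-D3(BJ)/def2-SVP; ideal gases, 1 atm each, 298.15 K; both barriers are heights above the separated molecules; throughout this class two molecules meet at the saddle point. A Gibbs free energy of activation adds to the electronic barrier the changes in zero-point energy, thermal enthalpy and, times minus the temperature, entropy. This step's barrier is 14.0 kcal/mol in electronic energy and 28.2 kcal/mol in free energy: a correction of +14.2 kcal/mol. By itself the entropy term is +14.0 kcal/mol: two molecules that moved freely are one unit at the saddle point, and that motion is now vibration. 182 steps counted for the class: a median correction of +14.5 kcal/mol, four in five between +12.5 kcal/mol and +16.4 kcal/mol; this step's correction lies inside that range. The class's lesson for a further step: electronic barrier plus 14.5 kcal/mol for the barrier in free energy; a margin of 2.0 kcal/mol covered at least four in five counted steps. Tried on this step: 14.0 kcal/mol and 14.5 kcal/mol add up to 28.5 kcal/mol; the calculation gives 28.2 kcal/mol: 0.3 kcal/mol off, inside the margin.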